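The bonds I have to make in `N#Cc1cccc([N:8]=[N+:1]=[N-:4])c1.C[Se][CH:9]=[CH2:2]>>C[Se][C@@H:9]1[N:8](c2cccc(C#N)c2)[N:1]=[N:4][CH2:2]1` are N8-C9 and N4-C2, and both are new. Nothing is broken outright. C9-C2 drops to a single bond. N8-N1 drops to a single bond as well. What comes out is a ring of five atoms, N8, N1, N4, C2 and C9, with the methylseleno group on C9 and the cyanophenyl group on N8.

The step drawn here, read from left to right, is a 1,3-dipolar cycloaddition of an azide to an alkene.

I want one number for the climb, and a calculation offers several for the same saddle point. How high is the barrier in plain electronic energy? What happens to it as each further term comes in? From which starting point is it counted? And where does the step end up?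

First the convention: unless something else is named, an energy here is an electronic energy at ωB97M-V/def2-TZVP on geometries from B3LYP-D3(BJ)/def2-SVP in the gas phase and a barrier is counted from the separated molecules. On that footing the calculation finds a barrier that comes to 19.1 kcal/mol in electronic energy above the separated molecules at ωB97M-V/def2-TZVP//B3LYP-D3(BJ)/def2-SVP in the gas phase.

Now the terms, one at a time. Zero-point energy is the vibrational energy that a molecule keeps even at absolute zero. Counting it in gives a barrier that comes to 20.0 kcal/mol in electronic energy with zero-point energy above the separated molecules at ωB97M-V/def2-TZVP//B3LYP-D3(BJ)/def2-SVP in the gas phase. Enthalpy comes next, with a barrier that comes to 19.6 kcal/mol in enthalpy above the separated molecules at ωB97M-V/def2-TZVP//B3LYP-D3(BJ)/def2-SVP in the gas phase. Free energy then enters as a barrier that comes to 32.1 kcal/mol in free energy (harmonic, 1 atm) above the separated molecules at ωB97M-V/def2-TZVP//B3LYP-D3(BJ)/def2-SVP in the gas phase. A different handling of the low modes brings a barrier that comes to 33.7 kcal/mol in free energy (low modes after Grimme, 1 atm) above the separated molecules at ωB97M-V/def2-TZVP//B3LYP-D3(BJ)/def2-SVP in the gas phase. The standard state is the last item on my list, and changing it gives a barrier that comes to 31.8 kcal/mol in free energy (low modes after Grimme, 1 M) above the separated molecules at ωB97M-V/def2-TZVP//B3LYP-D3(BJ)/def2-SVP in the gas phase. The harmonic treatment on that same standard state has a barrier that comes to 30.2 kcal/mol in free energy (harmonic, 1 M) above the separated molecules at ωB97M-V/def2-TZVP//B3LYP-D3(BJ)/def2-SVP in the gas phase. The structures themselves have stayed put through all of this, and only the bookkeeping has changed.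

So far every count has started from the two molecules far apart. The two partners can also sit side by side, and that is a second place to start. The calculation then has a barrier that comes to 24.7 kcal/mol in electronic energy above the complex of the two partners at ωB97M-V/def2-TZVP//B3LYP-D3(BJ)/def2-SVP in the gas phase. The free-energy counterpart, with the low modes handled as before, is a barrier that comes to 26.4 kcal/mol in free energy (low modes after Grimme, 1 atm) above the complex of the two partners at ωB97M-V/def2-TZVP//B3LYP-D3(BJ)/def2-SVP in the gas phase. Counted from the complex of the two partners the barrier in electronic energy at B3LYP-D3(BJ)/def2-SVP in the gas phase is 7.8 kcal/mol higher than counted from the separated molecules. The depth of the complex is no sharp number here: in a double-zeta basis close partners borrow each other's basis functions, and that lowers both the complex and the transition state by a few kcal/mol against the separated molecules.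

That leaves the far side of the saddle point, the ring itself. The step shows a reaction energy of -26.9 kcal/mol in electronic energy between the minima at the two ends of the path at ωB97M-V/def2-TZVP//B3LYP-D3(BJ)/def2-SVP in the gas phase. The same path shows a reaction energy of -23.0 kcal/mol in electronic energy between the minima at the two ends of the path at B3LYP-D3(BJ)/def2-SVP in the gas phase.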